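`CC[C@@H:4]([C:7](C)=[O:8])[Si:3](C)(C)C`

On C4 of the ketone `CC[C@@H:4]([C:7](C)=[O:8])[Si:3](C)(C)C` sit four different groups: a hydrogen, an ethyl group, the trimethylsilyl group through Si3, and the acetyl group through C7. The drawing marks C4 as a stereocentre. Next to it, C7 is the ketone carbon: it carries a methyl group and a double bond to O8. Si3 bears three methyl groups besides its bond to C4, and O8 is bonded to C7 alone. Si3 and O8 have C4 and C7 between them, so the reacting atoms form a chain: Si3, C4, C7, O8. The step leads to `CC/[CH:4]=[C:7](/C)[O:8][Si:3](C)(C)C`. As drawn, from left to right, this step is a 1,3-shift of a silyl group from carbon to oxygen.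

Four bonds change, all of them among those four atoms. Si3-C4 breaks and Si3-O8 forms. C4-C7 rises to a double bond, and C7-O8 drops to a single bond. Reactant and product are isomers, with no atom gained or lost. The three methyl groups stay on the silicon, the ethyl group and the hydrogen stay on C4, and the methyl group stays on C7.

The product is a silyl enol ether. New in it are the carbon-carbon double bond and the link from oxygen to silicon. C4 is no longer a stereocentre, and the double bond is drawn with the ethyl group and the methyl group on opposite sides.

Barriers from the reactant at its lowest located minimum, in electronic energy, in the gas phase, on geometries optimised at B3LYP-D3(BJ)/def2-SVP.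

The barrier of this step: 37.0 kcal/mol at B3LYP/def2-SVP; 37.8 kcal/mol at B3LYP-D3(BJ)/def2-SVP; the move, +0.8 kcal/mol.

Among the 83 steps of its class computed alike the median move is +1.0 kcal/mol; between +0.1 kcal/mol and +1.7 kcal/mol lie eight of ten: this step lies inside that span.

A next step of this class computed alike: its barrier at B3LYP/def2-SVP plus the class's median, give or take 0.9 kcal/mol, is what to expect at B3LYP-D3(BJ)/def2-SVP: it held in eight of ten or more of these steps.

This step's own sum, 38.0 kcal/mol, misses its barrier at B3LYP-D3(BJ)/def2-SVP by 0.2 kcal/mol: within the allowance; taken as it is, the barrier at B3LYP/def2-SVP misses that at B3LYP-D3(BJ)/def2-SVP by 0.8 kcal/mol; this step is itself among the 83 steps counted.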